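What changes between the two sides of this step, and what carries over to a further step of its class? Let us take it patiently, from the drawing. The step as drawn is `CCC[C:6](=O)[O:3]/[CH:1]=[N:5]/C>>CCC[C:6](=O)[N:5](C)[CH:1]=[O:3]`. The step drawn here, read from left to right, is a Mumm rearrangement. Begin with the groups on the reacting atoms of the left-hand molecule. C6 is a carbonyl carbon bearing a propyl chain, and its single bond runs to O3. O3 links C6 to C1, a carbon with one hydrogen. C1 is doubly bonded to N5, and N5 carries a methyl group. In the right-hand molecule, N5 is singly bonded to the methyl carbon, to C1 and to C6. C1 is now the carbon of a formyl group, and C6 that of a butanoyl group. The new bond is N5-C6, and O3-C6 is lost: C6 passes from O3 to N5. C1-O3 rises to a double bond, and C1-N5 drops to a single bond.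

The geometries come from B3LYP-D3(BJ)/def2-SVP and stay the same at both levels; all energies are electronic energies in the gas phase; by reaction energy is meant the difference between the reactant and the product, each at its lowest located minimum. For this step the calculation gives a reaction energy of -18.8 kcal/mol at B3LYP-D3(BJ)/def2-SVP and of -16.2 kcal/mol at B3LYP-D3(BJ)/def2-TZVP, a shift of +2.6 kcal/mol. Among the 147 steps counted for this class, the same change of level shifts the reaction energy by +2.1 kcal/mol in the median, by +1.2 kcal/mol to +2.8 kcal/mol in eight of ten; among those counted, this step lies inside that span. With a further step of this class in hand, add 2.1 kcal/mol to the value at B3LYP-D3(BJ)/def2-SVP, and the result estimates that step's reaction energy at B3LYP-D3(BJ)/def2-TZVP, with a margin of 0.9 kcal/mol, that span's farthest reach from its median; it is the shift's spread that the margin measures: how near either level comes to the true value is another matter. For this step the rule yields -18.8 kcal/mol plus 2.1 kcal/mol, that is -16.7 kcal/mol; the value computed at B3LYP-D3(BJ)/def2-TZVP is -16.2 kcal/mol; the two values lie 0.5 kcal/mol apart, inside the margin.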